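In `Clc1cccc([C@H:3]2[CH:1]=[CH:5][O:9]2)c1`, C3 bears a meta-chlorophenyl group and one hydrogen, and C1 and C5 bear one hydrogen each. The product is `Clc1cccc(/[CH:3]=[CH:1]/[CH:5]=[O:9])c1`. As drawn, from left to right, this step is a four-electron ring opening of a 2H-oxete.

The ring of the reactant has four atoms, O9, C3, C1 and C5, with a double bond between C1 and C5 and the oxygen joined to both C3 and C5. C3 is the one saturated carbon of that ring and its one stereocentre, drawn as a single enantiomer. The product is an open chain of the same four atoms, an unsaturated aldehyde with the aryl group at the end remote from the oxygen. O9-C3 breaks. C1-C3 rises to a double bond, drawn with the E geometry, the aryl group and C5 on opposite sides of it. C5-C1 drops to a single bond. O9-C5 rises to a double bond, and C5 is now the aldehyde carbon.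

A solvent model enters by single points alone, on the geometries optimised in the gas phase; the barriers told here are electronic energies, all at B3LYP-D3(BJ)/def2-SVP; barriers are heights above the reactant at its lowest located minimum. The barrier of this step is 17.1 kcal/mol in the gas phase, 16.3 kcal/mol in a conductor-like polarizable continuum model of toluene; that makes a shift of -0.8 kcal/mol. Taking the 318 counted steps of the class together, the median of the shifts is -0.9 kcal/mol, and -1.3 kcal/mol to -0.4 kcal/mol is the span of eight in ten; this step, itself counted, lies within that span. With a further step of the class in view, take 0.9 kcal/mol off the value in the gas phase, and the result estimates that step's barrier in the conductor-like model of toluene, in most cases within 0.5 kcal/mol, the span's greatest distance from the median; the margin is on the shift alone, not on how true the continuum model is; more than half of the median shift is margin here (0.5 kcal/mol of 0.9 kcal/mol): the direction carries to a further step, the size much less so. On the present step 17.1 kcal/mol less 0.9 kcal/mol comes out at 16.2 kcal/mol; the barrier computed in the conductor-like model of toluene is 16.3 kcal/mol, and that leaves 0.1 kcal/mol, inside the margin; had nothing been taken off, 0.8 kcal/mol would lie between the two.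

How often such an estimate holds was counted on some computed cases of the class; for further cases it may hold less often.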